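`CCC[CH2:7][OH:6].c1coc([CH:4]=[O:2])n1`

Let us start with what is on the board. C7 carries a propyl chain, the oxygen O6 with its hydrogen H6, and the hydrogen H7. Beside it we draw the second partner. There C4 is a carbonyl carbon, double-bonded to O2 and joined to an oxazole ring at the ring carbon between the oxygen and the nitrogen. Here is the whole step: `CCC[CH2:7][OH:6].c1coc([CH:4]=[O:2])n1>>CCC[CH:7]=[O:6].c1coc([CH2:4][OH:2])n1`.

The step drawn here, read from left to right, is an uncatalysed transfer of two hydrogens from an alcohol to a carbonyl group.

We can read the changes straight off the drawing. H7-C7 and O6-H6 break, and H7-C4 and H6-O2 form. C7-O6 rises to a double bond and C4-O2 drops to a single bond. The left partner gives up H7 and H6 and the right partner takes them up, so the alcohol carbon C7 becomes a carbonyl carbon and the carbonyl carbon C4 becomes an alcohol carbon.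

What should one expect from these structures? The forecaster reasoned that a hydrogen passing between two carbons with no metal or acid would cost dearly. It reasoned that the hydrogen between the two oxygens would slide early and that the carbon-to-carbon hydrogen would be the hard part. It expected O6-H6 to change before H7-C4, and it expected a path in two stages through one saddle. The transition state should lie central.

Now to the calculation: here the level is B3LYP-D3(BJ)/def2-SVP in the gas phase, energies are told in electronic energy and a barrier is measured from the complex of the two partners, save where something else is named. The bond orders are of Wiberg's kind, in the IAO basis.

Let us keep our eye on H7 and H6: the point at 2% of the stretch of the path in which the bonds change has an electronic energy at B3LYP-D3(BJ)/def2-SVP in the gas phase of 7.6 kcal/mol above the complex of the two partners, with 1.96 Å for H7-C4 (bond order 0.04), 1.70 Å for H6-O2 (0.09), 1.11 Å for H7-C7 (0.89), 0.98 Å for O6-H6 (0.78). Stay with H7-C4 and O6-H6 on the board: the point at 50% of that stretch has an energy of 23.8 kcal/mol, with 1.48 Å for H7-C4 (bond order 0.28), 1.34 Å for H6-O2 (0.26), 1.22 Å for H7-C7 (0.65), 1.05 Å for O6-H6 (0.61).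

The path goes on beyond the point at 50% of that stretch: the energy there is still 28.6 kcal/mol above the minimum at the product end of the path. The step has a reaction energy that comes to -4.8 kcal/mol in electronic energy between the minima at the two ends of the path at B3LYP-D3(BJ)/def2-SVP in the gas phase.

Do H6-O2 and H7-C4 change as a pair along the path? Along the path H6-O2 and H7-C4 change together. The blind forecast that the path would run in two stages does not hold: along the path the bonds change in one stage. On the sequence of the bond changes, the forecast that O6-H6 would change before H7-C4 along the path stays open: the calculation does not settle it.

Where does the transition state lie? 58% of the stretch of the path in which the bonds change lies before the transition state. The blind forecast that the transition state would be central holds: judged by how far the bond changes have come at the transition state, 52% on average (under 40% early, over 60% late), the transition state is central; the per cent of the stretch says where it lies on the way, which is another measure.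

How high is the pass? The calculation gives a 32.8 kcal/mol barrier in electronic energy above the complex of the two partners at ωB97M-V/def2-TZVP//B3LYP-D3(BJ)/def2-SVP in the gas phase and a 27.8 kcal/mol barrier in electronic energy above the complex of the two partners at B3LYP-D3(BJ)/def2-SVP in the gas phase. The blind forecast of 38.0 kcal/mol for the barrier in electronic energy above the complex of the two partners at B3LYP-D3(BJ)/def2-SVP in the gas phase proved 10.2 kcal/mol too high.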